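`COC(OC)/C(C)=[C:8]1/[CH2:3][C:6](=O)[O:7]1`

What sits on the reacting atoms? C8 carries an exocyclic double bond to a carbon that bears a methyl group and a dimethoxymethyl group. C3 is a methylene. C6 is a carbonyl carbon, and O7 is the ring oxygen joining C6 to C8. The lactone ring of the reactant has four members. The step as drawn is `COC(OC)/C(C)=[C:8]1/[CH2:3][C:6](=O)[O:7]1>>COC(OC)C(C)=[C:8]=[CH2:3].O=[C:6]=[O:7]`. As drawn, from left to right, this step is a loss of carbon dioxide from a 4-alkylidene beta-lactone to an allene. The drawing demands that C3-C6 breaks and O7-C8 breaks. C3-C8 rises to a double bond in the allene, and C6-O7 rises to a double bond in carbon dioxide.

What should one expect from these structures? The forecaster pictured a single transition state and no intermediate, so it expected a path of one stage. The forecaster reasoned that O7-C8 would stretch earlier because it mistook that bond for the weaker one, though a vinylic C-O bond is normally stronger than an allylic C-C bond such as C3-C6. The carbonyl oxygen could share negative charge as the bond opened, and C8 could carry positive character. C3-C6 should lag, since a carbanion at C3 would have less stabilisation. The forecaster argued that the great stability of carbon dioxide would pull the transition state toward the reactant side. It reasoned that both bonds would still need stretching, and it concluded that the transition state would be central. The forecaster judged that the barrier would be thermally accessible but not facile, and that the growing allene system would help. The dimethoxymethyl group would be largely a spectator.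

Now the calculation. Energies are given in electronic energy at B3LYP-D3(BJ)/def2-SVP in the gas phase, unless something else is named, and a barrier is counted from the minimum at the reactant end of the path. The bond orders are of Wiberg's kind, in the IAO basis.

Where do C3-C6 and O7-C8 stand near the reactant end? At 1% of the stretch of the path in which the bonds change the electronic energy at B3LYP-D3(BJ)/def2-SVP in the gas phase is 9.7 kcal/mol above the minimum at the reactant end of the path, with C3-C6 at 1.53 Å (bond order 0.93), O7-C8 at 1.58 Å (0.87).

Where does the transition state lie? The transition state comes at 57% of the stretch of the path in which the bonds change. What do C3-C6 and O7-C8 look like there? At 57% of the stretch of the path in which the bonds change the electronic energy at B3LYP-D3(BJ)/def2-SVP in the gas phase is 45.9 kcal/mol above the minimum at the reactant end of the path, with C3-C6 at 1.78 Å (bond order 0.56), O7-C8 at 2.17 Å (0.19). The blind forecast that the transition state would be central does not hold: judged by how far the bond changes have come, the transition state is late.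

How high is the climb to that point? One answer is a barrier in electronic energy above the minimum at the reactant end of the path at ωB97M-V/def2-TZVP//B3LYP-D3(BJ)/def2-SVP in the gas phase that comes to 50.2 kcal/mol. The path's own figure is a barrier in electronic energy above the minimum at the reactant end of the path at B3LYP-D3(BJ)/def2-SVP in the gas phase that comes to 45.9 kcal/mol. The blind forecast of 33.0 kcal/mol for the barrier in electronic energy above the minimum at the reactant end of the path at B3LYP-D3(BJ)/def2-SVP in the gas phase came out 12.9 kcal/mol too low.

Do the two ring bonds change together, or one after the other? The blind forecast that O7-C8 would change before C3-C6 along the path holds: along the path C3-C6 lags behind O7-C8. Where does each ring bond pass the midpoint of its change? O7-C8 reaches half of its change at 40% of the stretch of the path in which the bonds change, and C3-C6 reaches half of its change at 62% of that stretch. On the shape of the path, the blind forecast that the path would run in one stage holds: along the path the bonds change in one stage.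

And how much of C3-C6 and O7-C8 remains further along the path? At 97% of the stretch of the path in which the bonds change the electronic energy at B3LYP-D3(BJ)/def2-SVP in the gas phase is 21.6 kcal/mol above the minimum at the reactant end of the path, with C3-C6 at 2.24 Å (bond order 0.09), O7-C8 at 2.41 Å (0.02). The point at 97% of that stretch is not the path's end: its energy stands 28.0 kcal/mol above the minimum at the product end of the path. The calculation gives a reaction energy in electronic energy between the minima at the two ends of the path at B3LYP-D3(BJ)/def2-SVP in the gas phase that comes to -6.4 kcal/mol.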